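`CC(C)O[C:10](=[O:3])[CH:2]=[C:8]=[O:7].C[C:9]#[CH:1]>>CC(C)O[c:10]1[o:3][cH:1][c:9](C)[c:8](=[O:7])[cH:2]1`
`CC(C)O[C:10](=[O:3])[CH:2]=[C:8]=[O:7].FC(F)(F)[C:9]#[CH:1]>>CC(C)O[c:10]1[o:3][cH:1][c:9](C(F)(F)F)[c:8](=[O:7])[cH:2]1`
As drawn, from left to right, either reaction is a [4+2] cycloaddition of an alpha-oxoketene with an alkyne to a 4H-pyran-4-one.

Common to both reactions is the alpha-oxoketene `CC(C)O[C:10](=[O:3])[CH:2]=[C:8]=[O:7]`, an isopropyl ester. Its ester carbonyl carbon C10 carries O3 and the isopropoxy oxygen, and it is bonded to C2, a carbon with one hydrogen. C2 is double-bonded to the ketene carbon C8, which carries O7. The chain O3, C10, C2, C8 is the four-atom partner of the cycloaddition. The two-atom partner is a terminal alkyne, `C[C:9]#[CH:1]` in the methyl member and `FC(F)(F)[C:9]#[CH:1]` in the trifluoromethyl member: C1 bears a hydrogen and C9 bears the substituent. In both members the O3-C1 bond forms and the C8-C9 bond forms, and these two new bonds close the ring. No atom pair loses its bond altogether. O3-C10 drops to a single bond, C2-C8 drops to a single bond, C10-C2 rises to a double bond, and C1-C9 goes from a triple to a double bond. The one changed group is the substituent on C9, methyl in the methyl member and trifluoromethyl in the trifluoromethyl member. It sits directly on an atom of the new C8-C9 bond. Each product ring holds six atoms, one of them oxygen. The methyl member gives `C[c:9]1[cH:1][o:3][c:10](OC(C)C)[cH:2][c:8]1=[O:7]`, the trifluoromethyl member gives `CC(C)O[c:10]1[cH:2][c:8](=[O:7])[c:9](C(F)(F)F)[cH:1][o:3]1`, and each keeps the isopropoxy group on C10 and O7 on C8.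

The geometries come from B3LYP-D3(BJ)/def2-SVP for both levels; all barriers here are electronic energies in the gas phase; either member's barrier starts from the separated molecules; gaps of 1.0 kcal/mol or less are left uncalled. For the methyl member the barrier at B3LYP-D3(BJ)/def2-SVP is 19.0 kcal/mol, for the trifluoromethyl member it is 17.0 kcal/mol, a gap of 2.0 kcal/mol with the trifluoromethyl member as the lower. At B3LYP-D3(BJ)/def2-TZVP the calculation gives 23.2 kcal/mol for the methyl member and 21.5 kcal/mol for the trifluoromethyl member; the gap is 1.7 kcal/mol, and the lower barrier is the trifluoromethyl member's. Going from B3LYP-D3(BJ)/def2-SVP to B3LYP-D3(BJ)/def2-TZVP, the barrier of the methyl member moves by +4.2 kcal/mol, that of the trifluoromethyl member by +4.5 kcal/mol; the gap, the trifluoromethyl member's barrier less the methyl member's, goes from -2.0 kcal/mol to -1.7 kcal/mol: a move of 0.3 kcal/mol. For the 299 pairs counted in this class, which 216 reactions make up, 3.6 kcal/mol is the median size of a barrier's move and 0.3 kcal/mol that of a gap's; eight of ten gaps move by 0.6 kcal/mol or less; the order that is called at B3LYP-D3(BJ)/def2-SVP, in 196 pairs, stands at B3LYP-D3(BJ)/def2-TZVP in 179, is turned round in none and is too close to call in 17; this pair is among those counted. Turning to a further pair of the class, the gap at B3LYP-D3(BJ)/def2-TZVP is usually found within 0.6 kcal/mol of the gap at B3LYP-D3(BJ)/def2-SVP; a barrier by itself moves by 3.6 kcal/mol in the median, at least twice as far as a gap (0.3 kcal/mol); how true either level is lies outside these numbers. Here the gap moves by 0.3 kcal/mol and so lies within the 0.6 kcal/mol that eight of ten keep; the order of the two holds, with the trifluoromethyl member the lower at B3LYP-D3(BJ)/def2-SVP as at B3LYP-D3(BJ)/def2-TZVP.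

How often such an estimate holds was counted on some computed cases of the class; for further cases it may hold less often.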